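`COC[c:3]1[c:13]([O:9][CH2:6][CH:7]=[CH2:4])[cH:5][cH:10][cH:11][cH:8]1>>COC[C:3]1=[CH:8][CH:11]=[CH:10][C@@H:5]([CH2:4][CH:7]=[CH2:6])[C:13]1=[O:9]`

`c1cncc(-c2c[cH:11][cH:10][cH:5][c:13]2[O:9][CH2:6][CH:7]=[CH2:4])c1>>C1=C(c2cccnc2)[C:13](=[O:9])[C@H:5]([CH2:4][CH:7]=[CH2:6])[CH:10]=[CH:11]1`

The two reactions drawn here belong to one class: read from left to right, each is a Claisen-type [3,3]-sigmatropic rearrangement of an allyl vinyl or allyl aryl ether, sulfide or amine.

One change separates the two structures: the group on the ring carbon next to C13. In the methoxymethyl member that carbon is C3, and it bears a methylene joined to a methoxy oxygen. In the 3-pyridyl member that carbon carries no label and bears a pyridine ring, with one carbon between the attachment point and the ring nitrogen.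

The rest of the two molecules is the same: each is an allyl aryl ether, a benzene ring whose C13 carries O9, and O9 carries the allyl chain C6, C7, C4, with a double bond between C7 and C4. The remaining neighbour of C13 is C5, a ring carbon with one hydrogen.

In both members, C5-C4 forms and O9-C6 breaks. C13-O9 and C6-C7 each rise to a double bond, and C7-C4 drops to a single bond. In the ring, C5-C13 and C5-C10 drop to single bonds, and C10-C11 rises to a double bond. The atoms C5, C13, O9, C6, C7 and C4 make up the ring of the transition state, a chair in both members. The changed group lies outside that ring, on an atom bonded to C13.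

Each product is a cyclohexadienone: C13 is the carbonyl carbon, and C5 is a saturated ring carbon with one hydrogen and an allyl group, attached through C4 and ending in the methylene C6. The changed group stands on a ring double bond, next to the carbonyl carbon.

The zero of both barriers is the reactant at its lowest located minimum; no lower barrier is named where the two lie within 1.0 kcal/mol; no structure is optimised anew for either level: the geometries are those of B3LYP-D3(BJ)/def2-SVP; the kind of energy and the medium stay the same throughout: electronic energy, in the gas phase.

The methoxymethyl member's barrier stands at 38.1 kcal/mol and the 3-pyridyl member's at 36.2 kcal/mol at B3LYP/def2-SVP; the 3-pyridyl member's is the lower by 1.9 kcal/mol.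

At B3LYP-D3(BJ)/def2-SVP the calculation gives 33.4 kcal/mol for the methoxymethyl member and 31.9 kcal/mol for the 3-pyridyl member; between the two lies a gap of 1.5 kcal/mol, the 3-pyridyl member being the lower.

The barriers move by -4.7 kcal/mol for the methoxymethyl member and by -4.3 kcal/mol for the 3-pyridyl member between B3LYP/def2-SVP and B3LYP-D3(BJ)/def2-SVP; taken as the 3-pyridyl member's barrier less the methoxymethyl member's, the gap is -1.9 kcal/mol at B3LYP/def2-SVP and -1.5 kcal/mol at B3LYP-D3(BJ)/def2-SVP, a move of 0.4 kcal/mol.

With 1,500 pairs of 1,538 reactions of this class counted, the same change of level moves a barrier by 3.3 kcal/mol in the median and a pair's gap by 0.5 kcal/mol, sizes without sign; eight of ten gaps move by 1.0 kcal/mol or less; counted over the 877 pairs whose gap is called at B3LYP/def2-SVP: the same order at B3LYP-D3(BJ)/def2-SVP in 732, the other order in none, too close to call in 145; this pair is one of those counted.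

As for a further pair of this class, the gap at B3LYP/def2-SVP carries over to B3LYP-D3(BJ)/def2-SVP as it is, within 1.0 kcal/mol in eight cases of ten; a barrier by itself moves by 3.3 kcal/mol in the median, at least twice as far as a gap (0.5 kcal/mol); these numbers leave aside how near either level comes to the truth.

Worked on this pair: a move of 0.4 kcal/mol, within the allowance of 1.0 kcal/mol; the pair's order holds: the 3-pyridyl member has the lower barrier at B3LYP/def2-SVP and at B3LYP-D3(BJ)/def2-SVP.

How often such an estimate holds was counted on some computed cases of the class; for further cases it may hold less often.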